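Start with what the drawing shows. In `C[c:9]1[cH:1]c([NH2:4])[cH:3][nH:2]1` a five-membered ring holds the ring nitrogen N2, which carries a hydrogen and sits between C9 and C3. C9 bears a methyl group and is also bonded to C1. The amino nitrogen N4 hangs on the ring carbon that lies between C1 and C3, so N4 stands one carbon away from C3.

What has to change to reach `C[C:9]([CH:1]=C1[CH-:3][NH2+:4]1)=[NH:2]`? N4-C3 forms, and with the carbon between them that closes a three-membered ring. C3-N2 breaks, which opens the five-membered ring. As drawn, the product carries a formal negative charge on C3 and a formal positive charge on N4, and N2 ends as an imine nitrogen on C9.

Before any energy means anything, one has to know how it was obtained and from where it is counted. Here the level is B3LYP-D3(BJ)/def2-SVP in the gas phase and the energies are given in electronic energy, unless something else is named; a barrier is counted from the minimum at the reactant end of the path. The saddle point and both minima were optimised there; the other levels are single points on those structures.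

How high is the barrier at the geometry's own level, and what does each other level make of it? How much of the number belongs to the dispersion term?

For the climb out of the reactant minimum, with the saddle point and the minima on both sides kept as optimised at B3LYP-D3(BJ)/def2-SVP, the barrier in electronic energy above the minimum at the reactant end of the path in the gas phase comes to 96.6 kcal/mol at B3LYP-D3(BJ)/def2-SVP, 96.6 kcal/mol at B3LYP/def2-SVP, 96.6 kcal/mol at M06-2X/def2-TZVP and 94.4 kcal/mol at ωB97M-V/def2-TZVP.

What about the far end of the path? The optimisation level yields a 91.9 kcal/mol reaction energy in electronic energy between the minima at the two ends of the path at B3LYP-D3(BJ)/def2-SVP in the gas phase. Stripped of the dispersion term, the result is a 91.4 kcal/mol reaction energy in electronic energy between the minima at the two ends of the path at B3LYP/def2-SVP//B3LYP-D3(BJ)/def2-SVP in the gas phase. Next comes an 88.7 kcal/mol reaction energy in electronic energy between the minima at the two ends of the path at M06-2X/def2-TZVP//B3LYP-D3(BJ)/def2-SVP in the gas phase. The remaining single point has an 89.8 kcal/mol reaction energy in electronic energy between the minima at the two ends of the path at ωB97M-V/def2-TZVP//B3LYP-D3(BJ)/def2-SVP in the gas phase.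

Now the shifts of the barrier, in the same order. As for dispersion, at B3LYP-D3(BJ)/def2-SVP, in electronic energy, the D3(BJ) dispersion term moves the barrier, counted from the minimum at the reactant end of the path, by 0.0 kcal/mol, which counts as about the same. Then going from B3LYP-D3(BJ)/def2-SVP to M06-2X/def2-TZVP//B3LYP-D3(BJ)/def2-SVP, in electronic energy in the gas phase, moves the barrier, counted from the minimum at the reactant end of the path, by 0.1 kcal/mol, which counts as about the same. Finally, going from B3LYP-D3(BJ)/def2-SVP to ωB97M-V/def2-TZVP//B3LYP-D3(BJ)/def2-SVP, in electronic energy in the gas phase, lowers the barrier, counted from the minimum at the reactant end of the path, by 2.2 kcal/mol.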